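Picture what the forecaster had in hand, and what it lacked. It had the two drawn structures, the list of bonds that change, the method and the medium. It had no energy, no distance and no frequency from the calculation. You are in the same position for a moment, so look at the drawing with me.

The reactant is `N/[C:7](O)=[C:6](\N)[CH:5]=O`. C5 is the aldehyde carbon and carries H5. C6 sits next to it and bears an amino group. C7 bears a second amino group and a hydroxyl group. The product is `N[C@@H:7](O)[C:6](N)=[C:5]=O`. What has to happen? C5-H5 breaks, and C7-H5 forms. As drawn, C7-C6 drops to a single bond, and C6-C5 rises to a double bond, so C5 ends up with two double bonds, one to C6 and one to oxygen. The hydrogen crosses a chain of three carbons, and the reacting atoms H5, C5, C6 and C7 close a ring of four atoms at the transition state.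

How did the forecaster get from there to its guesses? The forecaster reasoned that a hydrogen moving across three carbons would have to be partly detached from both end carbons at once. It expected such a shift to have no favourable orbital pathway, and it expected the cost to be very high for that reason. The forecaster thought that the substituents would give no relief. It reasoned that the nitrogen lone pairs of the reactant would be delocalized into the carbonyl group, which is right for the nitrogen on C7 but mistaken for the cross-conjugated one on C6, and that the product would give this up once C7 is saturated. The forecaster assumed that the aldehyde bond to hydrogen would be strong, and it held that the new bond would form at a carbon that is giving up its conjugation. The forecaster concluded that nothing would bring the intrinsic cost down.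

And the look of the saddle point? The forecaster expected the transition state to lean toward the product side, since it judged that the step would cost energy overall. It expected H5 to bridge the two end carbons, and it guessed that C5-H5 would be stretched beyond the length still left in C7-H5.

Now to the calculation, geometry before energy. Where is the hydrogen at the saddle point? The optimized transition state has lengths of 1.51 Å for C7-H5 and 1.49 Å for C5-H5 at the transition state. For scale, the calculation gives a C5-H5 distance of 1.13 Å at the reactant end of the path, and for the finished bond it gives a C7-H5 distance of 1.11 Å at the product end of the path. Along this route the path runs in one stage, and the saddle point carries a single imaginary frequency of 986i cm-1.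

How far have the bonds changed? A word on terms: by bond order is meant the Wiberg bond order in the IAO basis, by charge the IAO charge, at B3LYP-D3(BJ)/def2-SVP. The calculation gives a C7-H5 bond order of 0.42 at the transition state and a C5-H5 bond order of 0.38. For the carbon chain it gives a C6-C5 bond order of 1.48 and a C7-C6 bond order of 0.99. As a single figure for the two bonds to hydrogen, on average the two forming and breaking bonds stand at 51% of their change in bond order.

Then the energies, and a convention comes with them: unless something else is named, an energy here is an electronic energy at M06-2X/def2-TZVP on geometries from B3LYP-D3(BJ)/def2-SVP in the gas phase, and a barrier is counted from the minimum at the reactant end of the path. How high is the climb? The calculation gives a barrier of 62.4 kcal/mol in electronic energy above the minimum at the reactant end of the path at M06-2X/def2-TZVP//B3LYP-D3(BJ)/def2-SVP in the gas phase. Across the whole step it gives a reaction energy of 22.0 kcal/mol in electronic energy between the minima at the two ends of the path at M06-2X/def2-TZVP//B3LYP-D3(BJ)/def2-SVP in the gas phase.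

You can now go through the guesses one at a time. On the height of the climb: the blind forecast of 70.0 kcal/mol for the barrier in electronic energy above the minimum at the reactant end of the path at M06-2X/def2-TZVP//B3LYP-D3(BJ)/def2-SVP in the gas phase came out 7.6 kcal/mol too high. On the forming bond: the blind forecast of 1.40 Å for C7-H5 at the transition state came out 0.11 Å too short, which counts as a hit. On the breaking bond: the forecast of 1.50 Å for C5-H5 came out 0.01 Å too long, which counts as a hit. On the place of the saddle point along the path: the blind forecast that the transition state would be late does not hold: the saddle point is central.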